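In the reactant of `CC[C@@]1(C(=O)OC)C[C@@H:1]2[CH:4]=[CH:8][C@H:6]1[N:2]=[N:9]2>>CC[C@@]1(C(=O)OC)C[CH:1]=[CH:4][CH:8]=[CH:6]1.[N:9]#[N:2]`, C6 bears a hydrogen and stands next to a quaternary ring carbon that carries an ethyl group and a methyl ester group, while C1 bears a hydrogen and stands next to a methylene group. As drawn, from left to right, this step is a retro-Diels-Alder loss of dinitrogen from the bicyclic adduct of an azine and an alkene. The reactant has C1 and C6 as its bridgeheads, linked by three bridges of two atoms each: N9 and N2, joined by a double bond; C4 and C8, joined by a double bond; and the methylene group with the quaternary carbon. C1-N9 and N2-C6 are the two bonds that break, and N9-N2 becomes the triple bond of dinitrogen. C1-C4 rises to a double bond, C6-C8 rises to a double bond, and C8-C4 drops to a single bond. Each of C1 and C6 now bears one hydrogen and one double bond, within a six-membered carbocycle that holds the four atoms C1, C4, C8 and C6 in a row. The geometries come from B3LYP-D3(BJ)/def2-SVP; the barriers, electronic energies in the gas phase, count from the reactant at its lowest located minimum. -1.4 kcal/mol: by so much this step's barrier moves from B3LYP-D3(BJ)/def2-SVP, 7.1 kcal/mol, to B3LYP-D3(BJ)/def2-TZVP, 5.7 kcal/mol. Its class, 376 steps computed alike, has a median of -1.3 kcal/mol for that change, with eight of ten from -1.5 kcal/mol to -1.1 kcal/mol: this step lies inside that span. The rule to carry over to a next step of this class computed alike: barrier at B3LYP-D3(BJ)/def2-SVP plus the class's median gives the barrier at B3LYP-D3(BJ)/def2-TZVP, within 0.2 kcal/mol for eight of ten or more of the steps counted. Left as it stands, this step's 7.1 kcal/mol at B3LYP-D3(BJ)/def2-SVP lies 1.4 kcal/mol from its barrier at B3LYP-D3(BJ)/def2-TZVP; with the median added the sum reads 5.8 kcal/mol and misses by 0.1 kcal/mol: within the allowance. The 376 steps counted include this step.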